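`[O:4]=[C:2]([N:5]1[CH2:6][C@@H:3]([O:1]c2c3c(ncn2)ccc(-c2ccc(nc2)OC)c3)[CH2:7][CH2:9][CH2:8]1)C1CC1`

On the ring nitrogen N5 sits a cyclopropyl carbonyl group, C2 with its oxygen O4, and on C3 sits the ether oxygen O1, which leads out to a quinazoline carrying a methoxypyridine. `[O:4]=[C:2]([N:5]1[CH2:6][C@@H:3]([O:1]c2c3c(ncn2)ccc(-c2ccc(nc2)OC)c3)[CH2:7][CH2:9][CH2:8]1)C1CC1` The atoms that move are those of the ring itself, running from C3 through C6, N5, C8, C9 and C7 and back to C3. Every bond stays in place along the way, with the carbonyl group still on N5 and the quinazoline still on O1. What happens here is a piperidine ring passing out of its chair. The chair is the one in which O1 on C3 is axial. The structures and energies were computed with OrbMol v2 (a neural network potential).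

The forecaster judged N5 to be held almost flat by conjugation with the carbonyl group. The forecaster reasoned that the torsions around that nitrogen were already soft, with fewer eclipsing contacts to pass through, and placed the barrier somewhat below that of a plain saturated ring of the same size. The aryloxy group on C3 was seen as starting axial and pressing on the axial hydrogen on C9, though the forecaster thought this strain modest, as the ether oxygen bears one substituent and its heteroaryl group could turn away. That strain was taken to lift the start a little, trimming both the barrier and the final energy difference, with part of it released as O1 moved outward to a pseudo-equatorial place. The forecaster pictured the amide staying flat, with only slight pyramidalization at N5, and neither of its orientations meeting O1 much. A weak attraction between polarized ring hydrogens and the carbonyl or quinazoline nitrogen was thought to help the twisted form a little.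

Here is what came out of the calculation for this ring. The potential approximates ωB97M-V/def2-TZVPD. A chair stands at the start and a boat-like form at the end. The step ends before the opposite chair, which was left out. Whether this chair is the lower of the two was not computed. The zero is the starting form, in gas-phase electronic energy. The path runs over a saddle point 9.0 kcal/mol above the start. A single starting conformer underlies the barrier. For the barrier the guess stood at 9.5 kcal/mol, 0.5 kcal/mol too high. Counted from the start, the final form is 6.1 kcal/mol higher. The forecast of 4.0 kcal/mol for end minus start proved 2.1 kcal/mol too low. The ring then has a return barrier of 2.9 kcal/mol ahead of it. The sum of the three bond angles at N5 moves from about 355° through 360° at the saddle point to about 360°. The tilt about N5-C2, counted from flat, measures about 5° in the transition state.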